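Start with what the forecaster could see, and what it could not. It had the structures in front of it, the list of bonds that change, the level, the medium and the question. It had no number of the calculation at all: no energy, no distance, no bond order. You sit in the same seat for the next few minutes. Look at the step as drawn: `C[C:8]1=[C:5](c2ccco2)[C@H:4]2CC[C@@H:2]1[C:3]2=[O:7]>>C[C:8]1=[CH:2]CC[CH:4]=[C:5]1c1ccco1.[C-:3]#[O+:7]`.

The step drawn here, read from left to right, is a cheletropic loss of carbon monoxide from a cyclic ketone to a diene.

What can you read off the drawing? C3 carries O7 and bridges C2 and C4. C2 and C4 are tied to each other along two further routes: through two methylene groups on one side, and through C8 and C5 on the other. C8 carries a methyl group and C5 carries a furyl ring. Which bonds change? C4-C3 and C2-C3 break, C3-O7 rises to a triple bond, and C3 leaves with O7 as carbon monoxide. In the ring that stays behind, C4-C5 rises to a double bond, C8-C2 rises to a double bond, and C5-C8 drops to a single bond.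

So what would somebody with only this drawing say? The forecaster reasoned that the two bonds to C3 would break in a single motion. The forecaster argued that this loss was allowed by orbital symmetry and that it would free the bridged skeleton. It expected a barrier below that of an ordinary retro-cycloaddition.

And where should the stretching go? The forecaster thought that the furyl ring on C5 would stabilise electron density building up at C4, which is probably mistaken, since C5 would be the middle carbon of an allyl unit and that density could not spread into a group there. It expected C4-C3 to be more stretched than C2-C3 at the transition state. Both bonds should be well beyond a normal single bond and still short of broken. The forecaster pictured the ring as still short of the diene geometry at that point. It concluded that the transition state should lie roughly midway and be central.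

Now open the calculation. Unless something else is named, an energy here is an electronic energy at ωB97M-V/def2-TZVP on geometries from B3LYP-D3(BJ)/def2-SVP in the gas phase, and a barrier is counted from the reactant at its lowest located minimum. How high is the climb? The calculation gives a 41.0 kcal/mol barrier in electronic energy above the reactant at its lowest located minimum at ωB97M-V/def2-TZVP//B3LYP-D3(BJ)/def2-SVP in the gas phase. The blind forecast of 22.0 kcal/mol for the barrier in electronic energy above the reactant at its lowest located minimum at ωB97M-V/def2-TZVP//B3LYP-D3(BJ)/def2-SVP in the gas phase came out 19.0 kcal/mol too low.

What about the two ends of the step? Between them stands a reaction energy in electronic energy between the separate, relaxed molecules of the two sides at ωB97M-V/def2-TZVP//B3LYP-D3(BJ)/def2-SVP in the gas phase that comes to 11.2 kcal/mol. And the route between those ends? The path has a single stage.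

Turn now to the bonds at the bridge. The charges are IAO charges and the bond orders are of Wiberg's kind, in the IAO basis, at B3LYP-D3(BJ)/def2-SVP. Take C4-C3 and follow it along the path: you begin with C4-C3 at 1.54 Å at the reactant end of the path and arrive at C4-C3 at 2.05 Å at the transition state. The forecast of 2.18 Å for C4-C3 came out 0.13 Å too long, which counts as a hit.

The other bridge bond opens with C2-C3 at 1.54 Å at the reactant end of the path, and the optimised saddle point has C2-C3 at 2.18 Å at the transition state. On this second distance, the forecast of 2.02 Å for C2-C3 came out 0.16 Å too short. The guess that C4-C3 would be more stretched than C2-C3 did not hold.

What do the bond orders say at that same point? The bond order of C4-C3 at the transition state, 0.42, is larger than that of C2-C3, 0.34. In the ring you find a bond order of 1.32 for C4-C5 at the transition state and a bond order of 1.42 for C8-C2, and the old double bond stands at a bond order of 1.29 for C5-C8. The leaving fragment has a bond order of 2.22 for C3-O7.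

And the atoms themselves? On the bridge carbon you read C3 with a charge of 0.40 e at the reactant end of the path and C3 with a charge of 0.18 e at the transition state. One end of the bridge has C4 with a charge of -0.16 e at the reactant end of the path and C4 with a charge of -0.11 e at the transition state. The other end has C2 with a charge of -0.16 e at the reactant end of the path and C2 with a charge of -0.12 e at the transition state.

How far have the breaking bonds come? C4-C3 stands at 54% of its change in bond order, and C2-C3 stands at 63% of its change in bond order. On average the two breaking bonds stand at 59% of their change in bond order. That leaves the look of the transition state: the blind forecast that the transition state would be central holds: the saddle point is central.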